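In `COCC[CH2:6][C:1](C)(C)[S@:9](C)=[O:4]>>COCC[CH:6]=[C:1](C)C.C[S:9][OH:4]` the bonds to be made and broken are H6-O4, which forms, and H6-C6 and C1-S9, which break. As drawn, from left to right, this step is a sulfoxide syn elimination. The reactant `COCC[CH2:6][C:1](C)(C)[S@:9](C)=[O:4]` is a sulfoxide in which S9 carries a methyl group, O4 and C1. C1 bears two methyl groups, S9 and C6. C6 carries H6, another hydrogen and a chain of two methylene groups that ends in a methoxy group. Both ends of the new H6-O4 bond lie in the same molecule: H6 stands on C6, O4 stands on S9, and C1 links C6 to S9. C6-C1 rises to a double bond. One product, `COCC[CH:6]=[C:1](C)C`, is an alkene: C6 now bears one hydrogen, the chain and the new double bond, and C1 bears its two methyl groups and that double bond. The other product, `C[S:9][OH:4]`, has S9 bearing the methyl group and a single bond to O4, and O4 now bears the former H6. B3LYP-D3(BJ)/def2-SVP, gas phase, for energies, geometries and harmonic frequencies alike; in this class one molecule passes through the saddle point, and both barriers count from the reactant at its lowest located minimum. Vibrations keep half a quantum each even at absolute zero: the zero-point energy; its change on the way to the saddle point goes into the barrier. A correction of -4.5 kcal/mol leads from this step's barrier of 24.0 kcal/mol in electronic energy to 19.5 kcal/mol with zero-point energy. A median correction of -3.9 kcal/mol comes from 127 counted steps of the class; the range -4.3 kcal/mol to -3.6 kcal/mol covers four of five; the step told here lies under that range. Take 3.9 kcal/mol off a further step's electronic barrier to estimate its barrier with zero-point energy; of the class's counted steps at least four in five lay within the margin, 0.4 kcal/mol. Tried on this step: 24.0 kcal/mol with 3.9 kcal/mol taken off comes to 20.1 kcal/mol; the calculation gives 19.5 kcal/mol: 0.6 kcal/mol off, outside the margin. On the same geometries the more reliable ωB97M-V/def2-TZVP gives this step an electronic barrier of 35.8 kcal/mol.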